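At the reactant end of the path every bond is still as drawn, and two separate molecules are present. The reaction reads `C[C:6](C#N)=[N+:5]=[N-:8].[CH:2]#[CH:1]>>C[C@:6]1(C#N)[N:5]=[N:8][CH:1]=[CH:2]1`. One partner is `C[C:6](C#N)=[N+:5]=[N-:8]`. The other is `[CH:2]#[CH:1]`, acetylene, with one hydrogen on each of its two carbons. The product is `C[C@:6]1(C#N)[N:5]=[N:8][CH:1]=[CH:2]1`. The step drawn here, read from left to right, is a 1,3-dipolar cycloaddition of a diazo compound to an alkyne.

Take the diazo compound. Its three reacting atoms run C6, N5, N8: C6 is the diazo carbon, N5 the central nitrogen with the formal positive charge, and N8 the terminal nitrogen with the formal negative charge. C6 carries two groups besides N5, a methyl group and a cyano group, and it has no hydrogen. The cyano group is attached to C6 through its own carbon, so its carbon-nitrogen triple bond stands one atom away from C6. Nothing but N5 is attached to N8 in the reactant.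

Acetylene brings C1 and C2, joined by a triple bond. Neither carbon bears any substituent, so the two are told apart by their labels alone: C2 is the carbon that meets C6, and C1 is the carbon that meets N8.

Two bonds form in this step. C6-C2 is a new bond from the diazo carbon to one alkyne carbon, and N8-C1 is a new bond from the terminal nitrogen to the other alkyne carbon. These two bonds tie both ends of the three-atom unit to the two ends of the alkyne, so a ring closes. Counting round the product gives C6, N5, N8, C1, C2 and back to C6, a ring of five atoms. Every atom of both partners ends up in that product.

C6-N5 drops to a single bond. C2-C1 drops to a double bond, which stays in the ring, and each of its carbons keeps its hydrogen. N5 and N8 remain neighbours in the ring. C6 ends with four single bonds, to the methyl carbon, the cyano carbon, N5 and C2, and the product is drawn as one of its two mirror forms.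

How far have the new bonds C6-C2 and N8-C1 come at the saddle point?

Energies are electronic, at B3LYP-D3(BJ)/def2-SVP in the gas phase, counted from the complex of the two partners; how far a bond has come means the share made of its change in Wiberg bond order between the path's two ends. The step has a barrier of 17.4 kcal/mol and a reaction energy of -44.3 kcal/mol. The saddle point has C6-C2 at 2.24 Å (bond order 0.29) and N8-C1 at 2.26 Å (bond order 0.28). There the two forming bonds have come 27% of their way on the mean; in its class, 233 steps computed alike, the median is 27% and eight of ten lie between 23% and 30%: this step lies inside that span. Halved at the median of their reaction energies, -44.0 kcal/mol, these steps show a median of 25% at the saddle points of the more downhill half and of 28% in the other half: in this class the bonds have come less far at the saddle points of the more downhill steps; this step is of the more downhill half. Three classes, computed alike and ordered by their median reaction energies, each with that median and, behind it, the median of how far the bonds have come at its saddle points: this step's own class, 233 steps: -44.0 kcal/mol, 27%; 97 steps of the kind a transfer of two hydrogens from an amine borane to a carbonyl group: -15.3 kcal/mol, 38%; 73 steps of the kind a 1,5-shift of an acyl group between the two oxygens of an enol ester of a 1,3-dicarbonyl compound: +0.3 kcal/mol, 50%. On a next step of this step's class allow for 4 points to either side of the class's median: eight of ten or more of its steps lie within that; less far the more downhill that next step is.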